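Start with what hangs on the reacting atoms. The whole change is drawn as `C1C[C:9](=[CH2:7])[C:1]1=[CH2:5].CCC[CH:8]=[O:3]>>CCC[C@@H:8]1[CH2:5][C:1]2=[C:9](CC2)[CH2:7][O:3]1`. The diene `C1C[C:9](=[CH2:7])[C:1]1=[CH2:5]` is a four-membered carbon ring with two methylene ends: C5 is double-bonded to C1, C7 is double-bonded to C9, and C1 and C9 are neighbours in the ring. The other two ring carbons are plain methylene groups, and the drawing leaves them as they are. The aldehyde `CCC[CH:8]=[O:3]` has C8 double-bonded to O3, and C8 also bears one hydrogen and a propyl group. That propyl group is the one chain on any reacting atom: C5 and C7 carry hydrogens, and O3 carries nothing beyond C8.

Read the diene's carbons in sequence as C5, C1, C9, C7. The aldehyde bridges the two ends of that row, with C8 going to C5 and O3 going to C7. Two bonds form: C5-C8 and C7-O3. In the drawing, C1-C9 rises to a double bond, while C5-C1, C9-C7 and C8-O3 each drop to a single bond. A new six-membered ring closes, running through O3, C8, C5, C1, C9 and C7, and it shares C1-C9 with the four-membered ring.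

Everything named so far belongs to both paths. C8 becomes a stereocentre, and the product is drawn as `CCC[C@@H]1CC2=C(CC2)CO1` on the endo path and `CCC[C@H]1CC2=C(CC2)CO1` on the exo path, but these are mirror images, and each path gives both. At each transition state the reacting atoms form a ring of six atoms, and the propyl group is the reference for the names endo and exo.

What would the propyl chain do to the two paths? The forecaster reasoned that the chain would bring no pi system to the diene. It expected repulsion near C5 on the endo path, where the chain would lie over the diene. On the exo path only the hydrogen on C8 should face the diene. The forecaster thought that attraction between chain and diene would recover some of that repulsion. The forecaster expected that the exo path would have the lower barrier, and that the repulsion would open a gap between the two paths.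

Unless the sentence names something else, read every energy as electronic energy at ωB97M-V/def2-TZVP on geometries from B3LYP-D3(BJ)/def2-SVP in the gas phase and every barrier as measured from the separated molecules. For the ordering of the two paths, the blind forecast that the exo path would have the lower barrier does not hold: the barrier in electronic energy above the separated molecules at ωB97M-V/def2-TZVP//B3LYP-D3(BJ)/def2-SVP in the gas phase on the endo path, 26.7 kcal/mol, is lower than that on the exo path, 28.0 kcal/mol. The blind forecast of 1.5 kcal/mol for the gap by which the exo path would lie below the other, both barriers taken in electronic energy above the separated molecules at ωB97M-V/def2-TZVP//B3LYP-D3(BJ)/def2-SVP in the gas phase, came out 2.8 kcal/mol too large.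

Between the two paths, the barrier in electronic energy above the separated molecules at ωB97M-V/def2-TZVP//B3LYP-D3(BJ)/def2-SVP in the gas phase of the exo path lies 1.3 kcal/mol above that of the endo path, and the endo path is favoured over the exo path, of the paths computed.

Now to the saddle points themselves. For the bonds and atoms there, charges are IAO charges and bond orders are Wiberg bond orders in the IAO basis, at B3LYP-D3(BJ)/def2-SVP. Where do the two saddle points stand on the way from the starting molecules to the products? The transition state is central in both paths. And the two new bonds on the endo path? At the endo transition state, C5-C8 is further along than C7-O3. Setting the paths beside each other at the saddle point, the two paths are about the same in the share of its change in bond order that C5-C8 has made, the share of its change in bond order that C7-O3 has made, the charge on C5, the charge on C7, the charge on C8 and the charge on O3, all at the transition state.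

Each path ends in the same racemic product, and for these two paths the calculation has the reaction energy in electronic energy between the separate, relaxed molecules of the two sides at ωB97M-V/def2-TZVP//B3LYP-D3(BJ)/def2-SVP in the gas phase on the endo path, -23.0 kcal/mol, and that on the exo path, -23.0 kcal/mol, are about the same. A second pair of barriers stands beside the first: the barrier in electronic energy above the separated molecules at B3LYP-D3(BJ)/def2-SVP in the gas phase on the endo path, 21.7 kcal/mol, and that on the exo path, 22.4 kcal/mol, are about the same.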